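Question: for the rearrangement `Clc1ccccc1/[CH:4]=[CH:9]/[CH2:7][O:1][CH:6]=[CH2:5]>>Clc1ccccc1[C@H:4]([CH2:5][CH:6]=[O:1])[CH:9]=[CH2:7]`, how does the computed barrier depend on the level at which the energy is evaluated?

Answer. One bond has to be made and one has to be broken: C5-C4 forms, and O1-C7 breaks. The other four bonds between the reacting atoms change their order in the drawn structures. C6-O1 rises to a double bond, and C7-C9 rises to a double bond. C5-C6 drops to a single bond, and C9-C4 drops to a single bond. The reactant `[CH2:5]=[CH:6][O:1][CH2:7]/[CH:9]=[CH:4]/c1ccccc1Cl` is thereby turned into the product `[CH2:7]=[CH:9][C@@H:4]([CH2:5][CH:6]=[O:1])c1ccccc1Cl`, in which C4 carries the chlorophenyl ring, the new vinyl group and the methylene group that leads to the aldehyde. At the saddle point the reacting atoms O1, C6, C5, C4, C9 and C7 form a ring of six atoms, and its shape is a chair.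

The saddle point and the minima on both sides were optimised at B3LYP-D3(BJ)/def2-SVP in the gas phase. Every other level is a single point on these geometries. Two things are open. What does going to each of the other levels do to the barrier of this step? How high is the barrier at each of them?

An energy needs its convention, and it is this: barriers are counted from the reactant at its lowest located minimum; unless something else is named they are given in electronic energy, in the gas phase, at B3LYP-D3(BJ)/def2-SVP.

The shifts come before the barriers, with the levels taken by name. The opening pair of levels shares its first name with the level of the geometries. As to the one that also shares its basis set, set against B3LYP-D3(BJ)/def2-SVP, B3LYP/def2-SVP//B3LYP-D3(BJ)/def2-SVP raises the barrier, counted from the reactant at its lowest located minimum, by 4.9 kcal/mol, both in electronic energy in the gas phase. For the second basis set under that name, set against B3LYP-D3(BJ)/def2-SVP, B3LYP/6-31G(d)//B3LYP-D3(BJ)/def2-SVP raises the barrier, counted from the reactant at its lowest located minimum, by 3.2 kcal/mol, both in electronic energy in the gas phase (this shift includes the effect of dropping the dispersion correction). Next stand the two levels that share their first name. As to the one with the basis set of the geometries, set against B3LYP-D3(BJ)/def2-SVP, ωB97X-D/def2-SVP//B3LYP-D3(BJ)/def2-SVP raises the barrier, counted from the reactant at its lowest located minimum, by 7.8 kcal/mol, both in electronic energy in the gas phase. As to its partner, set against B3LYP-D3(BJ)/def2-SVP, ωB97X-D/6-311+G(d,p)//B3LYP-D3(BJ)/def2-SVP raises the barrier, counted from the reactant at its lowest located minimum, by 4.9 kcal/mol, both in electronic energy in the gas phase. For the remaining level, set against B3LYP-D3(BJ)/def2-SVP, ωB97M-V/def2-TZVP//B3LYP-D3(BJ)/def2-SVP raises the barrier, counted from the reactant at its lowest located minimum, by 5.8 kcal/mol, both in electronic energy in the gas phase.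

Now the barriers themselves. At the geometry's own level the calculation gives a barrier of 27.0 kcal/mol in electronic energy above the reactant at its lowest located minimum at B3LYP-D3(BJ)/def2-SVP in the gas phase. The single points then stand in the order of levels used above. The step has a barrier of 31.9 kcal/mol in electronic energy above the reactant at its lowest located minimum at B3LYP/def2-SVP//B3LYP-D3(BJ)/def2-SVP in the gas phase. The next entry is a barrier of 30.2 kcal/mol in electronic energy above the reactant at its lowest located minimum at B3LYP/6-31G(d)//B3LYP-D3(BJ)/def2-SVP in the gas phase. Then comes a barrier of 34.8 kcal/mol in electronic energy above the reactant at its lowest located minimum at ωB97X-D/def2-SVP//B3LYP-D3(BJ)/def2-SVP in the gas phase. Its partner yields a barrier of 31.9 kcal/mol in electronic energy above the reactant at its lowest located minimum at ωB97X-D/6-311+G(d,p)//B3LYP-D3(BJ)/def2-SVP in the gas phase. The series closes with a barrier of 32.8 kcal/mol in electronic energy above the reactant at its lowest located minimum at ωB97M-V/def2-TZVP//B3LYP-D3(BJ)/def2-SVP in the gas phase.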